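`O=[N+]([O-])c1cccc([C:5]#[N+:3][N-:9][C:1](C2CC2)=[O:8])c1`

A: The one bond that has to be made is C5-O8, and the drawing marks none as broken: `O=[N+]([O-])c1cccc([C:5]#[N+:3][N-:9][C:1](C2CC2)=[O:8])c1>>O=[N+]([O-])c1cccc(-[c:5]2[o:8][c:1](C3CC3)[n:9][n:3]2)c1`.

A: As drawn, from left to right, this step is a ring closure of an N-acyl nitrile imine to a 1,3,4-oxadiazole.

B: Then read the left side for me, atom by atom.

A: C5 carries the benzene ring with its nitro group and stands in a triple bond to N3. N3 bears a formal plus charge and is joined to N9, which bears a formal minus charge. N9 is joined to C1, and C1 carries the cyclopropyl ring and a double bond to O8. So the open chain has C5 at one end and O8 at the other.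

B: Now the right side.

A: The product holds a five-membered ring of two carbons, two nitrogens and one oxygen. The benzene ring and the cyclopropyl ring are both still in place, one on each ring carbon, and the formal charges on N3 and N9 are gone.

B: The drawn bonds around the ring shift too. C1-O8 drops to a single bond, C5-N3 drops to a double bond, and N9-C1 rises to a double bond.

A: Then the calculation can take over. Energies are given in electronic energy at B3LYP-D3(BJ)/def2-SVP in the gas phase and a barrier is counted from the minimum at the reactant end of the path, unless something else is named. The charges are IAO charges and the bond orders are of Wiberg's kind, in the IAO basis.

B: Take the atoms C5 and O8 in the open chain.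

A: In the calculation, 1% into the stretch of the path in which the bonds change, the electronic energy at B3LYP-D3(BJ)/def2-SVP in the gas phase stands at 4.6 kcal/mol above the minimum at the reactant end of the path; C5-O8 is 2.58 Å long (bond order 0.10).

B: Where does the transition state lie?

A: The transition state lies at 30% of the stretch of the path in which the bonds change.

B: How high is the barrier there?

A: The calculation gives a 5.9 kcal/mol barrier at B3LYP-D3(BJ)/def2-SVP in the gas phase, in electronic energy, above the minimum at the reactant end of the path. Beside it stands a 4.6 kcal/mol barrier at ωB97M-V/def2-TZVP//B3LYP-D3(BJ)/def2-SVP in the gas phase, in electronic energy, above the minimum at the reactant end of the path.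

B: How far has the bond change come at the transition state?

A: Judged by how far the bond change has come at the transition state, 16% (under 40% early, over 60% late), the transition state is early; the per cent of the stretch says where it lies on the way, which is another measure.

B: And where along the stretch has C5-O8 made half of its change?

A: C5-O8 has made half of its change by 63% of the stretch of the path in which the bonds change.

B: Now back to the atoms C5 and O8.

A: 96% into the stretch of the path in which the bonds change, the electronic energy at B3LYP-D3(BJ)/def2-SVP in the gas phase stands at 19.5 kcal/mol below the minimum at the reactant end of the path; C5-O8 is 1.48 Å long (bond order 0.97). At 96% of that stretch the path is not yet at its end: the energy there lies 12.9 kcal/mol above the minimum at the product end of the path. The step comes out with a -32.4 kcal/mol reaction energy at B3LYP-D3(BJ)/def2-SVP in the gas phase, in electronic energy, between the minima at the two ends of the path. B3LYP-D3(BJ)/def2-SVP puts this step's reaction energy too high: on the same geometries ωB97M-V/def2-TZVP gives -41.8 kcal/mol.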